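`Br[C:3]([CH:5]=[CH2:6])=[CH2:1].FC[CH:7]=[O:8]`

If we take the bromo group off C3 and put a methoxy group in its place, what happens to the barrier, and what happens to each of the two bonds that have to form? Let us draw the bromo member on the board: `Br[C:3]([CH:5]=[CH2:6])=[CH2:1].FC[CH:7]=[O:8]>>FC[C@@H:7]1[CH2:1][C:3](Br)=[CH:5][CH2:6][O:8]1`. The diene end C1 bonds to the aldehyde carbon C7, and the other diene end C6 bonds to the aldehyde oxygen O8, so a six-membered ring closes. In the same step C3-C5 rises to a double bond, C1-C3 drops to a single bond, C5-C6 drops to a single bond, and C7-O8 drops to a single bond.

Now we write the second diene beside it: `[CH2:6]=[CH:5][C:3](=[CH2:1])OC`. The aldehyde stays as it is, and the one thing we touch is the group on C3. That atom takes on no new partner in the ring closure. C3 is one bond from C1, which gains a bond, and two bonds from C6, with C5 between them. Two questions go on the board. Does the barrier move, and in which direction? Do the two forming bonds answer to the change in the same way?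

We need a convention for the energies: unless something else is named, barriers are counted from the separated molecules and given in electronic energy, in the gas phase, at ωB97M-V/def2-TZVP//B3LYP-D3(BJ)/def2-SVP. With that agreed, going from the bromo member to the methoxy member lowers the barrier in electronic energy above the separated molecules at ωB97M-V/def2-TZVP//B3LYP-D3(BJ)/def2-SVP in the gas phase by 3.1 kcal/mol, from 21.3 kcal/mol to 18.2 kcal/mol. For comparison, the barrier in electronic energy above the separated molecules at B3LYP-D3(BJ)/def2-SVP in the gas phase for the bromo member, 15.1 kcal/mol, is higher than that for the methoxy member, 11.3 kcal/mol.

Now we put the two transition states side by side, and we fix our terms for them: by bond order is meant the Wiberg bond order in the IAO basis, by charge the IAO charge, at B3LYP-D3(BJ)/def2-SVP. We begin with C1-C7, the forming bond at the atom beside C3. In the calculation, C1-C7 at the transition state of the methoxy member, 1.91 Å, is shorter than that bond at the transition state of the bromo member, 2.03 Å. Then we cross the ring to the forming bond at C6, two bonds away from C3. Here C6-O8 at the transition state of the bromo member, 2.07 Å, is shorter than that bond at the transition state of the methoxy member, 2.21 Å. How do the two forming bonds stand against each other within one structure? At the transition state of the methoxy member, C1-C7 is further along than C6-O8. And where on the path do these structures sit? The transition state is central in both members.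

Next we look at the charges on the reacting atoms, beginning at the carbon beside C3. For this atom, the charge on C1 at the transition state of the bromo member, -0.30 e, is more positive than that at the transition state of the methoxy member, -0.34 e. At the aldehyde oxygen, the charge on O8 at the transition state of the methoxy member, -0.51 e, is more negative than that at the transition state of the bromo member, -0.45 e. Two atoms remain on our list: the two members are about the same in the charge on C6 and the charge on C7, all at the transition state.

Where does the step end for each member? Looking at the two ring products, the reaction energy in electronic energy between the separate, relaxed molecules of the two sides at ωB97M-V/def2-TZVP//B3LYP-D3(BJ)/def2-SVP in the gas phase for the bromo member, -31.0 kcal/mol, and that for the methoxy member, -30.4 kcal/mol, are about the same.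

Does the C1-C7 distance at the transition state go along with the barrier in this pair?

In this pair the lower barrier in electronic energy above the separated molecules at ωB97M-V/def2-TZVP//B3LYP-D3(BJ)/def2-SVP in the gas phase goes with the shorter C1-C7 distance at the transition state.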